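How close can a forecast come to this barrier and this transition state if it starts from the structures alone?

Start with what the forecaster could see, and what it could not. It had the drawn reaction and the bonds that change, and it had no number from the calculation. Here is the reaction it looked at: `[CH2:5]=[S+:4][O-:7].C/[CH:9]=[CH:8]\C=O>>C[C@H:9]1[O:7][S:4][CH2:5][C@H:8]1C=O`. The step drawn here, read from left to right, is a 1,3-dipolar cycloaddition of a sulfine (a thiocarbonyl oxide) to an alkene. Partner A is `[CH2:5]=[S+:4][O-:7]`, which bears S4, C5 and O7, and partner B is `C/[CH:9]=[CH:8]\C=O`, which bears C8 and C9.

Let us read the drawing together before anything else. C5-C8 and O7-C9 form as new bonds, while C5-S4 and C8-C9 each drop to a single bond. A ring of five atoms closes in the product, and it runs through C5, S4, O7, C9 and C8 in that order. C9 bears the methyl group and C8 bears the formyl group. The path studied here is the endo one, with the formyl group s-cis to the reacting C8-C9 double bond.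

Now follow the forecaster's thinking. The forecaster reasoned that the negative charge on O7 should make it the most nucleophilic end of partner A. It expected C9 to be the most electrophilic site of partner B. C5 should be a softer end, and C8 should be a poorer acceptor. The forecaster concluded that O7-C9 should be the more developed bond and that C5-C8 should lag, with O7-C9 the shorter of the two. Both forming bonds should still be well over their final lengths, while the ring geometry should already be organized. The forecaster concluded that the transition state would be central. The forecaster reasoned that sulfines are weak dipoles, and it argued that the barrier should follow from that weakness.

With that in mind, we can turn to the calculation and take one question at a time. The path has a single stage, and its saddle point has a single imaginary frequency of 425i cm-1.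

Take the carbon-carbon contact of the new ring: the optimised structure has C5-C8 measuring 2.35 Å at the transition state. The forecast of 2.35 Å for C5-C8 came out exactly right, which counts as a hit. On the oxygen side, the same structure has O7-C9 measuring 2.03 Å. The forecast of 2.05 Å for O7-C9 came out 0.02 Å too long, which counts as a hit. For scale, the product ring has C5-C8 measuring 1.54 Å at the product end of the path and O7-C9 measuring 1.42 Å.

Lengths are one measure, and bond orders are another. Bond orders are Wiberg bond orders in the IAO basis and charges are IAO charges, at B3LYP-D3(BJ)/def2-SVP. In these terms the saddle point shows a C5-C8 bond order of 0.32 at the transition state and an O7-C9 bond order of 0.38. Of the bonds already present, the calculation has a C5-S4 bond order of 1.41, a C8-C9 bond order of 1.39 and an S4-O7 bond order of 1.12. C5-C8 has made 32% of its change in bond order, and O7-C9 has made 39% of its change in bond order. On average the two forming bonds stand at 36% of their change in bond order. On the look of the transition state: the blind forecast that the transition state would be central does not hold: this is an early transition state.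

Next we need the frontier orbitals and the energies. The gap from the HOMO of partner A to the LUMO of partner B at B3LYP-D3(BJ)/def2-SVP, 5.4 eV, is larger than the gap from the HOMO of partner B to the LUMO of partner A at B3LYP-D3(BJ)/def2-SVP, 4.6 eV. One convention covers every energy from here on: unless something else is named, an energy here is an electronic energy with zero-point energy at ωB97M-V/def2-TZVP on geometries from B3LYP-D3(BJ)/def2-SVP in the gas phase, and a barrier is counted from the separated molecules. For the cost of reshaping the two molecules, the electronic distortion energy of partner A at B3LYP-D3(BJ)/def2-SVP in the gas phase, 13.1 kcal/mol, is larger than that of partner B, 7.9 kcal/mol. Against that cost stands an electronic interaction energy of -14.9 kcal/mol between the two distorted partners at the transition state at B3LYP-D3(BJ)/def2-SVP in the gas phase. The step as a whole has a reaction energy of -30.3 kcal/mol in electronic energy with zero-point energy between the separate, relaxed molecules of the two sides at ωB97M-V/def2-TZVP//B3LYP-D3(BJ)/def2-SVP in the gas phase.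

That leaves the height of the pass, where the calculation offers a 6.0 kcal/mol barrier in electronic energy above the separated molecules at B3LYP-D3(BJ)/def2-SVP in the gas phase. The climb comes out as a 17.9 kcal/mol barrier in electronic energy with zero-point energy above the separated molecules at ωB97M-V/def2-TZVP//B3LYP-D3(BJ)/def2-SVP in the gas phase. The blind forecast of 20.0 kcal/mol for the barrier in electronic energy with zero-point energy above the separated molecules at ωB97M-V/def2-TZVP//B3LYP-D3(BJ)/def2-SVP in the gas phase came out 2.1 kcal/mol too high.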